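The ethyl member is `CC[C:3]1=[CH:8][S:2][C:4](C)(C)[CH:1]=[CH:7]1>>CC/[C:3]([CH:8]=[S:2])=[CH:7]/[CH:1]=[C:4](C)C`, and the methoxy member is `CO[C:3]1=[CH:8][S:2][C:4](C)(C)[CH:1]=[CH:7]1>>CO/[C:3]([CH:8]=[S:2])=[CH:7]/[CH:1]=[C:4](C)C`. Taken from left to right as drawn, each of the two reactions is a six-electron ring opening of a 2H-thiopyran, in which the bond from sulfur to the saturated ring carbon breaks, to an open-chain thiocarbonyl compound with a cis middle double bond.

Same in both members: the reacting atoms and their bond changes, so I note those once. The left-hand side is a six-membered ring running S2, C8, C3, C7, C1, C4 and back to S2, with double bonds at C3-C8 and C1-C7 and a pair of methyl groups on C4. The right-hand side is an open chain of those same six atoms, with S2 as the terminal atom on C8 at one end and C4, carrying the methyl pair, at the other. S2-C4 is the bond that is gone. The right-hand side has three double bonds that the left-hand side lacks: S2-C8, C4-C1 and C7-C3, each drawn single on the left. C3-C8 and C1-C7 are single on the right. The one thing that differs between the members is the group on C3: ethyl in the ethyl member, methoxy in the methoxy member. It stands on C3 on both sides, so it sits directly on an atom whose bonds change, at C3-C8 and C7-C3. Relative to the lost bond, C8 stands between C3 and S2, and C7 and C1 stand between C3 and C4.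

Lower means more negative or less positive, and a lower member is named only where the two differ by more than 1.0 kcal/mol; one definition serves both members: right-hand side less left-hand side, taken between the reactant and the product, each at its lowest located minimum; the four reaction energies are computed at B3LYP-D3(BJ)/def2-SVP for the gas phase; the same structures, optimised at B3LYP-D3(BJ)/def2-SVP, are used for both kinds of energy, and the harmonic frequencies come from that level; free energy is meant at 298.15 K, with each molecule as an ideal gas at 1 atm. In electronic energy, 10.5 kcal/mol is computed as the reaction energy of the ethyl member, 12.4 kcal/mol as that of the methoxy member; the two differ by 1.9 kcal/mol, with the ethyl member the lower. The reaction energies in free energy are 7.7 kcal/mol (the ethyl member) and 9.2 kcal/mol (the methoxy member); the ethyl member's reaction energy is the lower of the two, by 1.5 kcal/mol. The difference, the methoxy member's reaction energy less the ethyl member's, is itself a reaction energy: that of a formal exchange, the methoxy member's reaction run forwards and the ethyl member's run backwards. From electronic energy to free energy, -2.8 kcal/mol is the shift of the ethyl member's reaction energy and -3.2 kcal/mol that of the methoxy member's; the difference was +1.9 kcal/mol and becomes +1.5 kcal/mol: a change of 0.4 kcal/mol. For 222 counted pairs from 205 reactions of the class, 0.3 kcal/mol is the median size of a difference's change, 2.8 kcal/mol that of a reaction energy's shift; in eight pairs out of ten the change is 0.6 kcal/mol or less; 181 pairs can be ranked in electronic energy, and in free energy the ranking is unchanged in 171, reversed in none and lost, as too close, in 10; this pair is one of the pairs counted for the class. On a further pair from this class, take the difference in free energy to be its value in electronic energy: within 0.6 kcal/mol of that value eight times out of ten; the ranking is kept in 171 of 181 ranked pairs; for a single reaction energy the median shift is 2.8 kcal/mol: at least twice a difference's 0.3 kcal/mol; the accuracy of the harmonic treatment is not what these counts test. In this pair the difference changes by 0.4 kcal/mol, within the rule's 0.6 kcal/mol; in electronic energy as in free energy, the lower reaction energy belongs to the ethyl member.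

How often such an estimate holds was counted on some computed cases of the class; for further cases it may hold less often.

B3LYP-D3(BJ)/def2-SVP puts the electronic reaction energies too low: on the same geometries ωB97M-V/def2-TZVP gives +17.5 kcal/mol for the ethyl member and +20.4 kcal/mol for the methoxy member.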